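Starting at the pyridine ring of `[n:2]1([c:4]([n:5]nn1)-[c:3]1[c:6](C(F)(F)[F:10])nc(-c2ccccn2)n[cH:9]1)-[c:1]1ccc(Cl)c[cH:8]1`, molecule A, the path crosses a pyrimidine to C3, where the bond C3-C4 joins that ring to a tetrazole; a phenyl ring carrying chlorine opposite its point of attachment lies beyond. Starting at the cyclobutane of `[C:20]([c:11]1[c:14](-[n:18]2[n:13]c(-c3sc(C4(C(F)(F)F)CCC4)nn3)c([c:21]2-[c:16]2[cH:17]cc(Br)cc2)Cn2ncnc2)[cH:19]ccc1)(F)([F:15])F`, molecule B, which also carries a trifluoromethyl group, the path runs through a thiadiazole into a pyrazole, passes N13 and reaches N18, where the bond N18-C14 joins that ring to a benzene ring. The pyrazole also holds a triazole through a methylene link and a phenyl ring carrying bromine. Each shows a rotation around the bond that joins two aromatic rings, through the flat form. Both axes leave an azole for a ring of aromatic atoms, but the axis of molecule A has carbon at both ends, while that of molecule B runs from a ring nitrogen to a ring carbon. Behind the coordinates and energies stands the neural network potential OrbMol v2. Of the four atoms beside the axis of molecule A, N2 bears an aryl ring, N5 is bare, C6 bears a trifluoromethyl group and C9 bears a hydrogen. Of the four atoms beside the axis of molecule B, C21 bears an aryl ring, N13 is bare, C11 bears a trifluoromethyl group and C19 bears a hydrogen. In both, the azole supplies the aryl-bearing neighbour and the bare nitrogen, and the opposite ring supplies the other pair; the aryl ring stands on nitrogen in molecule A and on carbon in molecule B. Going through the plane brings C6 of molecule A past N5 and C9 past N2. At the transition state the twist about C3-C4 of molecule A comes to 0°; it is about 65° in the form it leaves and about 65° in the form it reaches. Where C6 of molecule A passes N5, F10···N5 closes to 2.75 Å at the transition state. Where C9 of molecule A passes N2, H9···C1 closes to 2.32 Å in the transition state. C3-C4 of molecule A is 1.47 Å at all three points. N2-C1 of molecule A turns as well on the way. The measure is gas-phase electronic energy, from the starting form. The passage crosses a saddle point 6.5 kcal/mol above the start for molecule A. A single starting conformer stands behind each barrier. The end of molecule A lies at 0.1 kcal/mol against the start, which counts as level. The potential imitates ωB97M-V with def2-TZVPD. In the flat form of molecule B C21 lines up with C19, and N13 with C11. The twist about N18-C14 of molecule B is about 60° in the form it leaves, 3° at the transition state and about 65° in the form it reaches. Where C21 of molecule B passes C19, the nearest approach is C16···H19 at 2.21 Å. On the edge where N13 of molecule B faces C11, the closest contact at the saddle point is N13···F15 at 2.63 Å. At the transition state the angle N13-N18-C14 of molecule B comes to 118°; it is 120° in the form it leaves and 120° in the form it reaches. C20-C11 of molecule B turns as well on the way. The group joined through C21-C16 of molecule B turns as well. The turn costs a climb of 11.5 kcal/mol to the saddle point for molecule B and leaves a return barrier of molecule B of 8.9 kcal/mol. Each molecule has one computed saddle point here, and more may exist. The end of molecule B lies 2.6 kcal/mol above the start. Molecule A passes over a barrier 5.0 kcal/mol lower than that of molecule B. Molecule A carries a pyrimidine where molecule B carries a benzene ring, and the two axes differ in their atoms. These are different molecules, so a gap in barrier need not come from the axis alone.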